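The question is which bonds this step makes and breaks, what sits at its reacting atoms, and how its computed barrier stands in its class.

Of the bonds in `C[Si](C)(C)[N:7]=[N+:8]=[N-:9].CS[C:2]#[CH:5]>>CS[c:2]1[n:7]([Si](C)(C)C)[n:8][n:9][cH:5]1`, N7-C2 and N9-C5 have to be made, and the drawing marks no bond as broken outright. The step drawn here, read from left to right, is a 1,3-dipolar cycloaddition of an azide to an alkyne.

The azide `C[Si](C)(C)[N:7]=[N+:8]=[N-:9]` is trimethylsilyl azide: a silicon atom bearing three methyl groups is bonded to N7, and the chain of three nitrogen atoms carries a formal positive charge on N8 and a formal negative charge on N9. The alkyne `[CH:5]#[C:2]SC` is terminal: C5 bears one hydrogen, and C2 bears the sulfur of a methylthio group. The new bonds join N7 to the carbon with sulfur and N9 to the carbon with hydrogen. The product `CS[c:2]1[cH:5][n:9][n:8][n:7]1[Si](C)(C)C` is a triazole, a five-membered ring of N7, N8, N9, C5 and C2, with the silicon group and the methylthio group on adjacent ring atoms. C2-C5, drawn triple in the alkyne, is a ring bond in the product, as are N7-N8 and N8-N9, both drawn double in the azide. The product carries no formal charges.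

Every barrier is taken from the separated molecules; the geometries are those optimised in the gas phase, and a solvent model enters by single-point energies on them; the level is B3LYP-D3(BJ)/def2-SVP throughout, and the kind of energy is electronic. In a conductor-like polarizable continuum model of acetonitrile this step's barrier is 16.0 kcal/mol; in the SMD (solvation model based on density) continuum model of acetonitrile it is 14.8 kcal/mol; that makes a shift of -1.2 kcal/mol. In the class as counted, 465 steps, the median of the shifts is -1.1 kcal/mol, and -1.3 kcal/mol to -0.8 kcal/mol is the span of eight in ten; this step is one of the counted; it lies within that span. Where a further step of this class comes in, take 1.1 kcal/mol off the value in the conductor-like model of acetonitrile, and the result estimates that step's barrier in the SMD model of acetonitrile; the margin that goes with the estimate is 0.3 kcal/mol, the farthest that the span runs from its median; the margin tells how well the one model's barrier can stand in for the other's, nothing on either model's accuracy. On the present step 16.0 kcal/mol less 1.1 kcal/mol comes out at 14.9 kcal/mol; the calculation in the SMD model of acetonitrile gives 14.8 kcal/mol, so that 0.1 kcal/mol lies between the two, inside the margin; the barrier in the conductor-like model of acetonitrile, left as it is, lies 1.2 kcal/mol from the value computed in the SMD model of acetonitrile.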